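Which bonds have to be made and broken in `Cl[C:8](=[CH2:1])[CH:9]=[O:7].C1[CH:3]=[CH:6]1>>Cl[C:8]1=[CH:9][O:7][C@H:6]2C[C@H:3]2[CH2:1]1`? The step drawn here, read from left to right, is a hetero-Diels-Alder reaction of a heterodiene with an alkene. C1-C3 and O7-C6 form as two new bonds. No bond breaks. C1-C8, C9-O7 and C3-C6 each drop to a single bond, and C8-C9 rises to a double bond.

What is each molecule? `[CH2:1]=[C:8](Cl)[CH:9]=[O:7]` is an open-chain aldehyde of three carbons. C9 is the aldehyde carbon, double-bonded to O7 and bearing one hydrogen. C8, its neighbour, carries the chlorine and is double-bonded to C1, a methylene end. The four atoms C1, C8, C9 and O7 make up the heterodiene. `[CH:6]1=[CH:3]C1` is cyclopropene, a three-membered ring. C3 and C6 are its two alkene carbons, and an unlabelled methylene carbon closes the ring.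

What sits at the reacting atoms? On the heterodiene, the chlorine on C8 is the one substituent beyond hydrogen: C1 bears two hydrogens, C9 bears one, and O7 bears none. The heterodiene has a carbon end, C1, and an oxygen end, O7. On the alkene, C3 and C6 each bear one hydrogen and are both bonded to the unlabelled methylene carbon.

What shape does the step take at its saddle point? There the reacting atoms form a ring of six atoms, and the shape is endo.

What is new in `Cl[C:8]1=[CH:9][O:7][C@H:6]2C[C@H:3]2[CH2:1]1`? The two new bonds close a six-membered ring that holds one oxygen, and this ring shares C3-C6 with the three-membered ring of the alkene. C1 is now a methylene group linking C8 and C3, O7 links C9 and C6, and the chlorine stands on the new double bond C8-C9.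

Counted from the separated molecules: electronic energies, gas phase, geometries from B3LYP-D3(BJ)/def2-SVP throughout. This step's barrier is 4.6 kcal/mol at B3LYP-D3(BJ)/def2-SVP and 7.5 kcal/mol at B3LYP-D3(BJ)/def2-TZVP: it moves by +2.9 kcal/mol. In its class, 153 steps computed alike, the same change comes to +3.8 kcal/mol in the median and to between +3.0 kcal/mol and +4.5 kcal/mol in eight of ten: this step lies under the lower end of that span. In eight of ten or more of these steps the class's median, added to the barrier at B3LYP-D3(BJ)/def2-SVP, gave the barrier at B3LYP-D3(BJ)/def2-TZVP to within 0.8 kcal/mol: on a next step of the class computed alike allow for that much. For this step the sum is 8.4 kcal/mol and the barrier at B3LYP-D3(BJ)/def2-TZVP 7.5 kcal/mol: 0.9 kcal/mol apart, outside the allowance.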